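In `C/[CH:5]=[N+:7]1\CCC(=O)[N-:2]1.C[CH:8]=[O:6]>>C[C@H:5]1[N:7]2CCC(=O)[N:2]2[C@H:8](C)[O:6]1`, two bonds have to be made, C5-O6 and N2-C8, and C5-N7 and O6-C8 each drops to a single bond. As drawn, from left to right, this step is a 1,3-dipolar cycloaddition of an azomethine imine to a carbonyl group.

One partner, `C/C=[N+]1\CCC(=O)[N-]1`, has a five-membered ring with two nitrogen atoms side by side and one carbonyl group, and outside the ring a methyl-bearing carbon doubly bonded to one of the nitrogens. In the labelled drawing `C/[CH:5]=[N+:7]1\CCC(=O)[N-:2]1`, the formal positive charge stands on N7, the formal negative charge on N2, and the methyl group on C5. N2 is the ring nitrogen bonded to the carbonyl carbon. N7, the middle atom of the dipole, stands between C5 and N2, and these three atoms are the reacting stretch of this partner. The other partner, `C[CH:8]=[O:6]`, has a methyl group and one hydrogen on C8, with O6 as its carbonyl oxygen.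

Both formal charges are gone in the product as drawn, `C[C@H:5]1[N:7]2CCC(=O)[N:2]2[C@H:8](C)[O:6]1`. That product holds two five-membered rings sharing a nitrogen-nitrogen bond. The new ring runs through C5, O6, C8, N2 and N7, and C5 and C8 are stereocentres as drawn, each bearing one methyl group and one hydrogen. The transition state studied here is exo.

Numbers enter from here on. Unless something else is named, an energy here is an electronic energy at B3LYP-D3(BJ)/def2-SVP in the gas phase and a barrier is counted from the complex of the two partners. By bond order is meant the Wiberg bond order in the IAO basis, by charge the IAO charge. Along the path the bonds change in one stage.

Along the path, the atom pairs to look at are C5 with O6 and N2 with C8: once 26% of the stretch of the path in which the bonds change lies behind, the electronic energy at B3LYP-D3(BJ)/def2-SVP in the gas phase has come to 4.2 kcal/mol above the complex of the two partners; C5-O6 measures 2.41 Å (bond order 0.07), N2-C8 measures 2.34 Å (0.15).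

Where does the transition state lie? 61% of the stretch of the path in which the bonds change lies before the transition state. At that place the bonds to read are again C5-O6 and N2-C8: once 61% of the stretch of the path in which the bonds change lies behind, the electronic energy at B3LYP-D3(BJ)/def2-SVP in the gas phase has come to 10.6 kcal/mol above the complex of the two partners; C5-O6 measures 2.00 Å (bond order 0.34), N2-C8 measures 1.92 Å (0.48).

What barrier does this transition state pose? The calculation gives a 10.6 kcal/mol barrier above the complex of the two partners, in electronic energy at B3LYP-D3(BJ)/def2-SVP in the gas phase. Beside it stands a 9.8 kcal/mol barrier above the complex of the two partners, in electronic energy at ωB97M-V/def2-TZVP//B3LYP-D3(BJ)/def2-SVP in the gas phase.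

How far have the two forming bonds come at the transition state? Early or late is judged here by the bond orders: on average the two forming bonds have come 43% of their way at the transition state (early under 40%, late over 60%), which makes it central; the place on the way, in per cent of the stretch, is a second measure.

At 61% of the stretch of the path in which the bonds change, the path is not yet at its end: the energy there lies 24.6 kcal/mol above the minimum at the product end of the path. The calculation finds a reaction energy of -14.0 kcal/mol between the minima at the two ends of the path, in electronic energy at B3LYP-D3(BJ)/def2-SVP in the gas phase.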